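At the reactant end of the path, before any bond has started to change, there are two separate molecules, `C/[CH:2]=[N+:7](/C)[O-:1]` and `C/[N:5]=[CH:9]/CC(F)(F)F`, and the path leads to a single ring, `C[C@H:2]1[N:7](C)[O:1][C@@H:9](CC(F)(F)F)[N:5]1C`. As drawn, from left to right, this step is a 1,3-dipolar cycloaddition of a nitrone to an imine.

The nitrone is built on a chain of three atoms: C2 is doubly bonded to N7, and N7 is singly bonded to O1. As drawn, N7 bears the formal positive charge and O1 the formal negative charge. C2 carries a methyl group and one hydrogen. N7 carries a methyl group of its own, and O1 is bonded to N7 alone. The imine has its double bond between N5 and C9. N5 carries a methyl group. C9 carries one hydrogen and a methylene group, and that methylene group is joined to a trifluoromethyl group. The three fluorine atoms therefore stand on the carbon two bonds away from C9, and none stands on a reacting atom.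

Reading the two reactants against the ring gives the changes in the bonds. Two bonds form. The new bond C2-N5 joins the carbon end of the nitrone to the nitrogen of the imine, and the new bond O1-C9 joins the oxygen end of the nitrone to the carbon of the imine. C2-N7 drops to a single bond, and N5-C9 drops to a single bond. N7-O1 is drawn as a single bond on both sides of the reaction. The drawing shows no bond that breaks.

The product has five ring atoms, in the order C2, N7, O1, C9, N5, and N5 closes back to C2. C2 lies between the two ring nitrogens, and O1 lies between N7 and C9. The formal charges of the nitrone are gone from the drawn ring. Each substituent stays on its atom: the methyl group and the hydrogen on C2, the methyl groups on N7 and N5, and the hydrogen and the trifluoroethyl chain on C9. C2 and C9 each end up with four different substituents, and the drawing gives a definite configuration at each. At the saddle point, the reacting atoms form a ring of five atoms, and the shape of this transition state is endo.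

A bond's progress is the share made of its change in Wiberg bond order from end to end of the path; the energies, electronic, in the gas phase, at B3LYP-D3(BJ)/def2-SVP, count from the complex of the two partners. The step has a barrier of 17.1 kcal/mol and a reaction energy of -12.9 kcal/mol. The saddle point has C2-N5 at 1.98 Å (bond order 0.44) and O1-C9 at 2.06 Å (bond order 0.36). There the two forming bonds have come 42% of their way on the mean; in its class, 62 steps computed alike, the median is 44% and eight of ten lie between 41% and 47%: this step lies at the lower edge of that span, within a point of its end. Cut in two at their median reaction energy, -12.4 kcal/mol, these steps part so: the more downhill half has its saddle points at a median of 43%, the other half at 45%: in this class the bonds have come less far at the saddle points of the more downhill steps; this step is of the more downhill half. Beside two other classes computed alike, from the most downhill on, each with its median reaction energy and the median of how far the bonds have come at its saddle points: 129 steps of the kind a 1,3-dipolar cycloaddition of a nitrile oxide to an alkyne: -76.2 kcal/mol, 18%; this step's own class, 62 steps: -12.4 kcal/mol, 44%; 330 steps of the kind a four-electron ring opening of a 1-azetine: -6.0 kcal/mol, 47%. Eight of ten or more of the steps of this step's class keep within 3 points of its median; allow for as much on a next step of the class; less far the more downhill that next step is.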